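`C=[CH:2][CH:5]=O.C/[CH:3]=[CH:1]\N`

Four atoms make up the ring in which the bonds change at the saddle point of this step: C1, C3, C2 and C5. The reactants are `C=[CH:2][CH:5]=O` and `C/[CH:3]=[CH:1]\N`, and the product is `C=[CH:2][CH:3](C)[CH:1](N)[CH:5]=O`. In `C=[CH:2][CH:5]=O`, C5 is the carbonyl carbon; it is bonded to C2, which carries the terminal methylene. In `C/[CH:3]=[CH:1]\N`, C1 bears the amino group, C3 bears the methyl group, and a double bond joins the two. Reading the product against the reactants, C5-C2 breaks, C1-C5 forms, C3-C2 forms and C1-C3 drops to a single bond. The carbonyl carbon C5 now stands on C1, and C2 stands on C3, with C1 and C3 lying between the two atoms that were once bonded.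

The saddle point and the minima on both sides were optimised at B3LYP-D3(BJ)/def2-SVP; every other level discussed here is a single point on those geometries. Two questions stand open. How high does the saddle point lie above the starting molecules? And how far does that figure differ from one level to another?

For the energies, barriers are counted from the separated molecules; unless something else is named they are given in electronic energy, in the gas phase, at B3LYP-D3(BJ)/def2-SVP. The discussion starts from the geometry's own level, with a barrier in electronic energy above the separated molecules at B3LYP-D3(BJ)/def2-SVP in the gas phase that comes to 55.3 kcal/mol.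

What does the same basis set give once the dispersion term is left out? Its single point yields a barrier in electronic energy above the separated molecules at B3LYP/def2-SVP//B3LYP-D3(BJ)/def2-SVP in the gas phase that comes to 62.3 kcal/mol. At B3LYP-D3(BJ)/def2-SVP, in electronic energy, the D3(BJ) dispersion term lowers the barrier, counted from the separated molecules, by 7.0 kcal/mol.

Two levels remain, and they share a basis set. What do they give for this one saddle point? Single points supply a barrier in electronic energy above the separated molecules at M06-2X/def2-TZVP//B3LYP-D3(BJ)/def2-SVP in the gas phase that comes to 57.9 kcal/mol. Set against B3LYP-D3(BJ)/def2-SVP, M06-2X/def2-TZVP//B3LYP-D3(BJ)/def2-SVP raises the barrier, counted from the separated molecules, by 2.7 kcal/mol, both in electronic energy in the gas phase. The remaining level brings a barrier in electronic energy above the separated molecules at ωB97M-V/def2-TZVP//B3LYP-D3(BJ)/def2-SVP in the gas phase that comes to 58.2 kcal/mol. Set against B3LYP-D3(BJ)/def2-SVP, ωB97M-V/def2-TZVP//B3LYP-D3(BJ)/def2-SVP raises the barrier, counted from the separated molecules, by 3.0 kcal/mol, both in electronic energy in the gas phase.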